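`C[SiH:3](C)[C@@H:7]1[CH:1]=[CH:5][CH:2]=[C:8]1CC#N`

A dimethylsilyl group sits on C7, and a cyanomethyl group sits on C8, the ring carbon next to C7. C7 also bears one hydrogen, while C8 bears none. The other ring neighbour of C7 is C1, which carries one hydrogen and stands in a double bond to C5. The step as drawn is `C[SiH:3](C)[C@@H:7]1[CH:1]=[CH:5][CH:2]=[C:8]1CC#N>>C[SiH:3](C)[C@H:1]1[CH:7]=[C:8](CC#N)[CH:2]=[CH:5]1`.

The step drawn here, read from left to right, is a [1,5]-sigmatropic shift of a silyl group around a cyclopentadiene ring.

What does the reactant hold? Its ring has five carbons. Double bonds lie between C1 and C5 and between C2 and C8, and C5-C2 is the single bond that joins them. C7 is the one ring carbon with four single bonds: to silicon, to hydrogen, to C1 and to C8. The silicon carries two methyl groups and one hydrogen, and the cyanomethyl group is a methylene carbon bearing a cyano group.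

Which bonds to silicon change? Si3-C7 breaks and Si3-C1 forms, so the silyl group passes from C7 to its ring neighbour C1. The silicon keeps both methyl groups and its hydrogen.

What happens in the ring? C1-C5 drops to a single bond, and C2-C8 drops to a single bond. C7-C8 rises to a double bond, and C5-C2 rises to a double bond.

Does the cyanomethyl group take part in these changes? None of its bonds is among them, and it remains on C8.

What is new in the product? C1 now bears the silyl group and one hydrogen, and C7 bears one hydrogen and a double bond to C8.

Electronic energies in the gas phase, barriers from the reactant at its lowest located minimum; both levels on geometries from B3LYP-D3(BJ)/def2-SVP. At B3LYP/def2-SVP this step's barrier is 13.7 kcal/mol, at B3LYP-D3(BJ)/def2-SVP 14.7 kcal/mol: a move by +1.0 kcal/mol. For that change the class's median is -0.4 kcal/mol over 212 steps computed alike; eight of ten lie between -1.1 kcal/mol and +0.4 kcal/mol; this step lies over the upper end of that span. The class's median move, -0.4 kcal/mol, is small: what counts on a next step of this class computed alike is the allowance: the barrier at B3LYP/def2-SVP with the median added came within 0.8 kcal/mol of the barrier at B3LYP-D3(BJ)/def2-SVP in eight of ten or more of these steps. On this step itself 13.7 kcal/mol with the median added gives 13.3 kcal/mol, 1.4 kcal/mol from the 14.7 kcal/mol at B3LYP-D3(BJ)/def2-SVP: outside that allowance.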